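`N#CC[C:4](CC#N)=[S+:1][O-:8].C[C:6]#[C:9]C(F)(F)F`

Two cyanomethyl groups sit on C4 of the first molecule, and in the second a methyl group sits on C6 and a trifluoromethyl group on C9: `N#CC[C:4](CC#N)=[S+:1][O-:8].C[C:6]#[C:9]C(F)(F)F>>C[C:6]1=[C:9](C(F)(F)F)[O:8][S:1][C:4]1(CC#N)CC#N`. The step drawn here, read from left to right, is a 1,3-dipolar cycloaddition of a sulfine (a thiocarbonyl oxide) to an alkyne.

What is each molecule? In the sulfine, `N#CC[C:4](CC#N)=[S+:1][O-:8]`, S1 is joined to C4 by a double bond and to O8 by a single bond. S1 carries a formal positive charge, and O8 carries a formal negative charge. C4 has three neighbours: S1 and the methylene carbons of the two cyanomethyl groups. It bears no hydrogen. In the alkyne, `C[C:6]#[C:9]C(F)(F)F`, C6 and C9 are joined by a triple bond, and neither of them bears a hydrogen. All three fluorine atoms stand on the one carbon attached to C9.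

Which atoms are the ends that react? In the sulfine they are C4 and O8, with S1 between them. In the alkyne they are C6 and C9. Which end meets which? The labels tell you: C4, with its two cyanomethyl groups, meets C6, with its methyl group, and O8 meets C9, with its trifluoromethyl group. Two bonds form, C4-C6 and O8-C9. C4-S1 drops to a single bond, and C6-C9 drops to a double bond. And the cyano groups? Their triple bonds stand as drawn on both sides of the arrow.

What is new in the product, `C[C:6]1=[C:9](C(F)(F)F)[O:8][S:1][C:4]1(CC#N)CC#N`? It has a five-membered ring of C4, C6, C9, O8 and S1, with a carbon-carbon double bond between C6 and C9. The formal charges on S1 and O8 are gone.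

Counted from the separated molecules; in this class two molecules meet at the saddle point; all at B3LYP-D3(BJ)/def2-SVP in the gas phase, the geometries and harmonic frequencies too. The energy that vibrations keep at absolute zero, the zero-point energy, differs between starting point and saddle point: that difference is added. A correction of +0.9 kcal/mol leads from 13.1 kcal/mol in electronic energy to 14.0 kcal/mol with zero-point energy. 615 reactions of the class are counted: their median correction is +1.0 kcal/mol, and four of five run from +0.7 kcal/mol to +1.3 kcal/mol. What to try on a further reaction of the class: add 1.0 kcal/mol, allow a margin of 0.3 kcal/mol; at least four cases in five stayed inside that. 13.1 kcal/mol plus 1.0 kcal/mol makes 14.1 kcal/mol; computed: 14.0 kcal/mol; the gap, 0.1 kcal/mol, lies inside the margin.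

How often such an estimate holds was counted on some computed cases of the class; for further cases it may hold less often.

A basis as small as def2-SVP describes oxidised sulfur poorly. With the geometries unchanged, a better level, ωB97M-V/def2-TZVP, gives this step an electronic barrier of 23.4 kcal/mol.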